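At the reactant end of the path stands `C[CH2:2][C:7](N)(N)[NH:4][CH3:5]`, with every bond still as drawn. The central carbon C7 carries four substituents: two amino groups, the ethyl group through its methylene carbon C2, and the nitrogen N4. N4 in turn bears the methyl carbon C5, and H5 is one of the hydrogens on C5. The products are `N[C-:7](N)[NH+:4]=[CH2:5]` and ethane, `C[CH3:2]`. Reading one side against the other gives the list of changes. C7-C2 breaks, which frees the ethyl group. C5-H5 breaks, which leaves C5 as a methylene end doubly bonded to N4 in the drawn product, with a positive formal charge on N4 and a negative one on C7. C2-H5 forms, which completes the ethane. The atoms H5, C2, C7, N4 and C5 close a ring of five atoms at the transition state, so the hydrogen passes from C5 to C2 across this ring while the ethyl group leaves C7.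

Three questions are open. Where on the path does the transition state lie? Does the hydrogen leave C5 as it arrives at C2, or are these two separate events? How high is the barrier?

Two conventions are needed for the answers. For the bonds, charges are IAO charges and bond orders are Wiberg bond orders in the IAO basis. For the energies, barriers are counted from the minimum at the reactant end of the path; unless something else is named they are given in electronic energy, in the gas phase, at B3LYP-D3(BJ)/def2-SVP.

The place to look near the start of the stretch is the carbon-carbon bond to the ethyl group, set beside the two bonds of H5. The calculation gives that at 23% of the stretch of the path in which the bonds change the electronic energy at B3LYP-D3(BJ)/def2-SVP in the gas phase is 44.8 kcal/mol above the minimum at the reactant end of the path, with C2-H5 at 2.19 Å (bond order 0.02), C7-C2 at 2.19 Å (0.67), C5-H5 at 1.10 Å (0.93).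

The next thing to look at is the hydrogen itself, its distance from each of its two carbon partners, and the energy at the top of the profile. On the position of the top, the transition state comes at 66% of the stretch of the path in which the bonds change. The calculation finds that at 66% of the stretch of the path in which the bonds change the electronic energy at B3LYP-D3(BJ)/def2-SVP in the gas phase is 71.0 kcal/mol above the minimum at the reactant end of the path, with C2-H5 at 1.49 Å (bond order 0.43), C7-C2 at 2.64 Å (0.20), C5-H5 at 1.37 Å (0.53).

The second question concerns the two bonds of the hydrogen over the whole path. According to the calculation, along the path C2-H5 and C5-H5 change together.

There remains the height of the climb. For the path itself the calculation gives a barrier of 71.0 kcal/mol in electronic energy above the minimum at the reactant end of the path at B3LYP-D3(BJ)/def2-SVP in the gas phase. A single-point energy on the same geometries gives a barrier of 79.9 kcal/mol in electronic energy above the minimum at the reactant end of the path at ωB97M-V/def2-TZVP//B3LYP-D3(BJ)/def2-SVP in the gas phase.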